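The forecaster thought at once of a hydrogen hopping between neighbours. In `O=CCO[CH:3]=[O:2]` the hydrogen H3 sits on the formyl carbon C3, and C3 carries the doubly bonded oxygen O2. In `O=CC[O+]=[C-:3][OH:2]` the same hydrogen sits on O2, and C3 is left with two oxygen neighbours and a formal negative charge next to a positively charged ether oxygen. C3-H3 breaks and O2-H3 forms. The three atoms C3, H3 and O2 are all that takes part, so the hydrogen has to cross over the bond between the other two, and the reacting atoms close a ring of three.

What should such a crossing cost? The forecaster reasoned that a hydrogen bridging two directly bonded atoms would be forced into very acute angles. It reasoned that one bond would be partly given up while the other was only partly made, so the price should be large. The forecaster argued that the ether oxygen would lend a lone pair to the carbon left behind, and that the new hydroxyl oxygen would do the same. It expected this support to bring the barrier below that of the shift in a plain carbonyl compound without such a neighbour. The aldehyde end of the chain was thought to be too remote to do more than push the barrier up a trifle.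

Where along the way should the top lie? The forecaster judged the product to be a high-energy isomer of the ester. It concluded that the geometry at the top should be displaced toward the product. The bond from carbon to hydrogen was expected to be stretched substantially, and the bond from oxygen to hydrogen was expected to be fairly short already.

Now the computed geometry, beginning with the bond that is given up. At the start the optimised structure has a C3-H3 distance of 1.11 Å at the reactant end of the path. At the saddle point the same pair of atoms shows a C3-H3 distance of 1.25 Å at the transition state. On this stretch, the forecast of 1.38 Å for C3-H3 is 0.13 Å longer than the calculated value and counts as a hit.

The other side of the ring of three is the new bond to oxygen. The calculation finds an O2-H3 distance of 1.22 Å, and the path ends with an O2-H3 distance of 0.97 Å at the product end of the path. The blind forecast of 1.22 Å for O2-H3 at the transition state is exactly the calculated value and counts as a hit.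

How far have the two bonds come at that point? A word on the measures is needed: the bond orders are of Wiberg's kind, in the IAO basis and the charges are IAO charges. By these measures C3-H3 has made 42% of its change in bond order at the transition state, and O2-H3 has made 35% of its change in bond order. Between the two, on average the two forming and breaking bonds stand at 38% of their change in bond order. Regarding the place of the top along the path, the blind forecast that the transition state would be late does not hold: the saddle point is early.

What does the hydrogen look like while it is in transit? It starts with 0.12 e on H3 at the reactant end of the path and at the top of the path carries 0.36 e on H3 at the transition state. The carbon it leaves has 0.40 e on C3 at the reactant end of the path and then 0.17 e on C3 at the transition state.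

There remains the height of the crossing. The convention for the energies comes before the number: unless something else is named, an energy here is an electronic energy at B3LYP-D3(BJ)/def2-SVP in the gas phase, and a barrier is counted from the minimum at the reactant end of the path. For the shift of H3 the computed path has a barrier in electronic energy above the minimum at the reactant end of the path at B3LYP-D3(BJ)/def2-SVP in the gas phase that comes to 81.2 kcal/mol. As to that height, the blind forecast of 76.0 kcal/mol for the barrier in electronic energy above the minimum at the reactant end of the path at B3LYP-D3(BJ)/def2-SVP in the gas phase lies 5.2 kcal/mol under the calculated value.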